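`CC[C:7](C)=[N+:4]=[N-:5].COC(=O)OC[C:9]#[CH:2]>>CC[C@@:7]1(C)[N:4]=[N:5][CH:2]=[C:9]1COC(=O)OC`

`CC[C:7](C)=[N+:4]=[N-:5].COC(=O)CC[C:9]#[CH:2]>>CC[C@:7]1(C)[N:4]=[N:5][CH:2]=[C:9]1CCC(=O)OC`

As drawn, from left to right, either reaction is a 1,3-dipolar cycloaddition of a diazo compound to an alkyne.

Both members share the diazo compound: C7 carries a methyl and an ethyl group and is bound to N4, with N5 at the end of the chain. Both also have a terminal alkyne, its triple bond running between C2, which bears a hydrogen, and C9, which bears a methylene carbon. Two bonds form, C7-C9 and N5-C2, and no bond breaks outright. C7-N4 drops to a single bond, and C9-C2 becomes a double bond. The one changed group stands on that methylene carbon, next to C9 and off the reacting atoms. In the methoxycarbonyloxy member the methylene carbon holds an oxygen, and this oxygen holds a carbonyl carbon with a methoxy group, giving a carbonate. In the (methoxycarbonyl)methyl member a second methylene carbon takes the place of that oxygen, and the chain ends as a methyl ester. Each product is a ring of five atoms: C7, N4, N5, C2 and C9. N4 and N5 are joined by a double bond, as are C2 and C9, and C7 keeps its methyl and ethyl groups. The side chain stays on C9.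

Every barrier below is an electronic energy in the gas phase; for either member a barrier is the height above the separated molecules; one set of geometries, from B3LYP-D3(BJ)/def2-SVP, serves both levels; which barrier is the lower is said only for gaps over 1.0 kcal/mol.

The methoxycarbonyloxy member's barrier stands at 5.6 kcal/mol and the (methoxycarbonyl)methyl member's at 8.0 kcal/mol at B3LYP-D3(BJ)/def2-SVP; between the two lies a gap of 2.4 kcal/mol, the methoxycarbonyloxy member being the lower.

At B3LYP-D3(BJ)/def2-TZVP one finds a barrier of 8.7 kcal/mol for the methoxycarbonyloxy member and of 11.2 kcal/mol for the (methoxycarbonyl)methyl member: the methoxycarbonyloxy member has the lower barrier, by 2.5 kcal/mol.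

With the change of level the methoxycarbonyloxy member's barrier moves by +3.1 kcal/mol and the (methoxycarbonyl)methyl member's by +3.2 kcal/mol; with its sign, as the (methoxycarbonyl)methyl member's barrier less the methoxycarbonyloxy member's, the gap reads +2.4 kcal/mol and then +2.5 kcal/mol: a move of 0.1 kcal/mol.

Among 560 counted pairs that 484 reactions of the class form, by size, the median move is 2.5 kcal/mol for a barrier and 0.4 kcal/mol for a gap, and eight gaps of ten move by 1.0 kcal/mol or less; 403 of the pairs have a gap that is called at B3LYP-D3(BJ)/def2-SVP: at B3LYP-D3(BJ)/def2-TZVP the order is kept in 353 of these, turned round in 1 and too close to call in 49; the class's count takes in this pair too.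

Turning to a further pair of the class, the gap at B3LYP-D3(BJ)/def2-SVP carries over to B3LYP-D3(BJ)/def2-TZVP as it is, within 1.0 kcal/mol in eight cases of ten; the barriers themselves move at least twice as far: 2.5 kcal/mol in the median against 0.4 kcal/mol; these numbers leave aside how near either level comes to the truth.

For this pair the gap's move is 0.1 kcal/mol: within the 1.0 kcal/mol that covers eight cases of ten; the pair's order holds: the methoxycarbonyloxy member has the lower barrier at B3LYP-D3(BJ)/def2-SVP and at B3LYP-D3(BJ)/def2-TZVP.

How often such an estimate holds was counted on some computed cases of the class; for further cases it may hold less often.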